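Let us begin with what stands on the board: `CC[C:9](=O)[O:5]/[CH:1]=[N:8]/C(C)(C)C>>CC[C:9](=O)[N:8](C(C)(C)C)[CH:1]=[O:5]`. On the left, C9 carries an ethyl group and a carbonyl oxygen, and it is joined to O5. O5 sits on C1, which bears one hydrogen and is double-bonded to N8, and N8 carries a tert-butyl group. On the right, N8 holds the propanoyl carbon C9, the formyl carbon C1 and the tert-butyl group. Reading across, N8-C9 forms and O5-C9 breaks. C1-N8 drops to a single bond, and C1-O5 rises to a double bond.

The step drawn here, read from left to right, is a Mumm rearrangement.

What should it cost to get across? The forecaster pictured N8 attacking C9 in a tight ring that also holds O5 and C1. It reasoned that the tert-butyl group on N8 and the moderately activated ester carbonyl would both add to the cost. The forecaster expected the whole step to run downhill. It reasoned that two amide-type carbonyl groups on one nitrogen should be worth much more than the ester and imine they replace. It thought that a strong carbonyl at C1 should be a good exchange for a weak carbon-nitrogen double bond. The forecaster argued that competition of the two carbonyls for the nitrogen lone pair would give some of that gain back.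

Now we fix our convention: unless something else is named, barriers are counted from the reactant at its lowest located minimum and given in electronic energy, in the gas phase, at ωB97M-V/def2-TZVP//B3LYP-D3(BJ)/def2-SVP. The calculation finds a barrier that comes to 23.2 kcal/mol above the reactant at its lowest located minimum, in electronic energy at ωB97M-V/def2-TZVP//B3LYP-D3(BJ)/def2-SVP in the gas phase. The blind forecast of 32.0 kcal/mol for the barrier in electronic energy above the reactant at its lowest located minimum at ωB97M-V/def2-TZVP//B3LYP-D3(BJ)/def2-SVP in the gas phase proved 8.8 kcal/mol too high.

Let us walk through the kinds of energy. Zero-point energy is the opening correction, and it leaves us with a barrier that comes to 22.3 kcal/mol above the reactant at its lowest located minimum, in electronic energy with zero-point energy at ωB97M-V/def2-TZVP//B3LYP-D3(BJ)/def2-SVP in the gas phase. One step on, we write a barrier that comes to 22.0 kcal/mol above the reactant at its lowest located minimum, in enthalpy at ωB97M-V/def2-TZVP//B3LYP-D3(BJ)/def2-SVP in the gas phase. Free energy brings us to a barrier that comes to 23.3 kcal/mol above the reactant at its lowest located minimum, in free energy (harmonic, 1 atm) at ωB97M-V/def2-TZVP//B3LYP-D3(BJ)/def2-SVP in the gas phase. The treatment of the low modes gives a barrier that comes to 23.0 kcal/mol above the reactant at its lowest located minimum, in free energy (low modes after Grimme, 1 atm) at ωB97M-V/def2-TZVP//B3LYP-D3(BJ)/def2-SVP in the gas phase.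

The standard state of a free energy for dissolved species is the reference concentration at which every species is counted. Moving to the molar state, we write a barrier that comes to 23.3 kcal/mol above the reactant at its lowest located minimum, in free energy (harmonic, 1 M) at ωB97M-V/def2-TZVP//B3LYP-D3(BJ)/def2-SVP in the gas phase. With the low modes treated again, we have a barrier that comes to 23.0 kcal/mol above the reactant at its lowest located minimum, in free energy (low modes after Grimme, 1 M) at ωB97M-V/def2-TZVP//B3LYP-D3(BJ)/def2-SVP in the gas phase.

Where does the step lead? The smaller basis gives a reaction energy that comes to -13.5 kcal/mol between the minima at the two ends of the path, in electronic energy at B3LYP-D3(BJ)/def2-SVP in the gas phase. The path ends with a reaction energy that comes to -11.6 kcal/mol between the minima at the two ends of the path, in electronic energy at ωB97M-V/def2-TZVP//B3LYP-D3(BJ)/def2-SVP in the gas phase. We also have a reaction energy that comes to -8.0 kcal/mol between the reactant and the product, each at its lowest located minimum, in electronic energy at ωB97M-V/def2-TZVP//B3LYP-D3(BJ)/def2-SVP in the gas phase. The blind forecast of -16.0 kcal/mol for the reaction energy in electronic energy between the reactant and the product, each at its lowest located minimum at ωB97M-V/def2-TZVP//B3LYP-D3(BJ)/def2-SVP in the gas phase proved 8.0 kcal/mol too low.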